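`COc1ccc(-[c:6]2[n:5][n:3][cH:4][n:1][n:11]2)cc1.C[C:8]#[CH:7]`

Bonds to make: C6-C8 and C4-C7, in the change drawn as `COc1ccc(-[c:6]2[n:5][n:3][cH:4][n:1][n:11]2)cc1.C[C:8]#[CH:7]>>COc1ccc([C@@:6]23[N:5]=[N:3][C@@H:4]([N:1]=[N:11]2)[CH:7]=[C:8]3C)cc1`. As drawn, from left to right, this step is a Diels-Alder reaction of an azine with an alkyne.

Left side, two molecules. The azine is a six-membered ring of four nitrogens and two carbons, in ring order C6, N5, N3, C4, N1 and N11, with the two carbons opposite each other. C6 carries a para-methoxyphenyl group and C4 carries a hydrogen. The alkyne is propyne: C8 carries a methyl group and C7 carries a hydrogen. Right side, one molecule: a bicyclic compound with C6 and C4 as bridgeheads and three two-atom bridges joining them, namely N5 and N3, N11 and N1, C8 and C7.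

C6-C8 forms between the aryl-bearing carbon of the azine and the methyl-bearing carbon of the alkyne. C4-C7 forms between the two hydrogen-bearing carbons. No atom pair loses its bond outright; what changes in the old bonds is their order. The azine's ring bonds carry no fixed single or double in the drawing. Each of C6-N5, C6-N11, N3-C4 and N1-C4 drops to a single bond. Each of N5-N3 and N11-N1 rises to a double bond. C8-C7, a triple bond in the alkyne, drops to a double bond. Every species is drawn neutral.

Each reaction energy is the difference between the separate, relaxed molecules of the two sides: what the product side has, less what the reactant side has; throughout this class two molecules become one; geometries, harmonic frequencies and energies are all computed at B3LYP-D3(BJ)/def2-SVP in the gas phase; free energies are for ideal gases at 298.15 K, each species at 1 atm; the entropy term of a correction is minus that temperature times the change of entropy, so a loss of entropy gives it a plus sign. In electronic energy the reaction energy is -33.7 kcal/mol, in free energy -17.8 kcal/mol: this step's correction comes to +15.9 kcal/mol. The entropy term alone comes to +14.0 kcal/mol: the product is one molecule where two moved and turned freely, and that motion is now vibration; the remaining +1.9 kcal/mol of the correction comes from zero-point energy and thermal enthalpy. Over all 30,148 computed steps in which two molecules become one, whatever their class, none larger than 28 non-hydrogen atoms, the median correction is +18.1 kcal/mol, four in five from +16.0 kcal/mol to +19.8 kcal/mol; a step of an unknown class can go by the rule by the count of molecules: add 18.1 kcal/mol to its electronic reaction energy, with a margin of 2.1 kcal/mol. The margin is too narrow for some kinds of joining, though, whose correction is only about 15 kcal/mol. Counting this class alone, 182 steps give a median correction of +17.7 kcal/mol, four in five between +15.7 kcal/mol and +19.3 kcal/mol; the step told here stands inside that range. With the class known, add 17.7 kcal/mol to a further step's electronic reaction energy to get the one in free energy, with a margin of 2.0 kcal/mol (how far that range reaches from its median: at least four in five of the counted steps stay within that margin); a margin here is on the correction alone, not on the reaction energy's own accuracy. This step by the count of molecules: -15.6 kcal/mol, against -17.8 kcal/mol from the calculation, a gap of 2.2 kcal/mol, outside the count's margin of 2.1 kcal/mol. Worked with the class's median, -33.7 kcal/mol plus 17.7 kcal/mol comes to -16.0 kcal/mol, which lies 1.8 kcal/mol from the computed -17.8 kcal/mol, inside the class's margin of 2.0 kcal/mol; of the two the class's rule lands nearer.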